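`C[CH:9]([C-:7]=[NH2+:2])[CH3:1]`

We have one bond to make, C1-C7, and one to break, C1-C9, and we read both off the reaction on the board: `C[CH:9]([C-:7]=[NH2+:2])[CH3:1]>>C/[CH:9]=[C:7](\[NH2:2])[CH3:1]`. Let us take the drawing slowly. On the left, C7 carries a formal negative charge and N2 a formal positive one, with a double bond between them. C7 is also bonded to C9, and C9 holds a hydrogen and two methyl groups, one of which is the methyl group of C1. On the right, C1 is bonded to C7, N2 is an amino group, and no formal charge remains. C1 is bonded to C9 on the left and to C7 on the right, so this methyl group moves across from one carbon to its neighbour. The drawing shows two further changes: C7-N2 drops to a single bond and C7-C9 rises to a double bond. In the calculation, the transition state has a ring of three atoms, C1, C7 and C9, and C7-N2 lies outside that ring.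

What do we want to ask of this path? Where along it does the transition state lie? Do C1-C7 and C1-C9 change together or one after the other? How high is the barrier, and what is the reaction energy?

We need our terms settled for all of this. Unless something else is named, an energy here is an electronic energy at B3LYP-D3(BJ)/def2-SVP in the gas phase, and a barrier is counted from the minimum at the reactant end of the path. By bond order is meant the Wiberg bond order in the IAO basis, by charge the IAO charge.

Now we walk along the path, and our eye goes to C1 and the two distances that tie it to C7 and C9. In the calculation, 4% into the stretch of the path in which the bonds change, the electronic energy at B3LYP-D3(BJ)/def2-SVP in the gas phase stands at 13.4 kcal/mol above the minimum at the reactant end of the path; C1-C7 is 2.18 Å long (bond order 0.08), C1-C9 is 1.61 Å long (0.94).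

Where, then, is the top of the climb? The transition state comes at 52% of the stretch of the path in which the bonds change, and judged by how far the bond changes have come, the transition state is central.

We go back to the same two distances around C1, the atom shared by both changing bonds. On the computed path, 51% into the stretch of the path in which the bonds change, the electronic energy at B3LYP-D3(BJ)/def2-SVP in the gas phase stands at 41.2 kcal/mol above the minimum at the reactant end of the path; C1-C7 is 1.87 Å long (bond order 0.50), C1-C9 is 1.95 Å long (0.51).

How do the two bonds stand against each other? At the transition state, C1-C9 and C1-C7 are about equally far along, and along the path the bonds change in one stage. We can also ask where each bond passes its own midpoint: C1-C7 is half changed at 52% of the stretch of the path in which the bonds change, and C1-C9 is half changed at 51% of that stretch.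

How high is this climb? It comes out as a barrier in electronic energy above the minimum at the reactant end of the path at B3LYP-D3(BJ)/def2-SVP in the gas phase that comes to 41.3 kcal/mol. Beside it stands a barrier in electronic energy above the minimum at the reactant end of the path at ωB97M-V/def2-TZVP//B3LYP-D3(BJ)/def2-SVP in the gas phase that comes to 41.8 kcal/mol.

Past the top, we keep watching C1 and what remains of its link to C9, with C7 as its new partner. The calculation continues with this point: 74% into the stretch of the path in which the bonds change, the electronic energy at B3LYP-D3(BJ)/def2-SVP in the gas phase stands at 31.5 kcal/mol above the minimum at the reactant end of the path; C1-C7 is 1.71 Å long (bond order 0.82), C1-C9 is 2.10 Å long (0.19). The point at 74% of that stretch is not the path's end: its energy stands 69.3 kcal/mol above the minimum at the product end of the path. The calculation gives a -37.8 kcal/mol reaction energy in electronic energy between the minima at the two ends of the path at B3LYP-D3(BJ)/def2-SVP in the gas phase.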